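Which of two shapes, boat or chair, gives the lower barrier in the rearrangement of `C=C(C)OC/C=C/CC#N`, and by what gap?

Start from the labelled reactant, `C[C:8](=[CH2:5])[O:1][CH2:2]/[CH:9]=[CH:4]/CC#N`. C8 carries a methyl group, is double-bonded to the methylene end C5 and is single-bonded to O1. The methylene carbon C2 stands between O1 and C9. C9 is double-bonded to C4, that double bond is drawn trans, and C4 carries a methylene group that ends in the cyano group.

Both paths make and break the same bonds. C5-C4 forms and O1-C2 breaks. C8-O1 rises to a double bond and C2-C9 rises to a double bond, while C5-C8 drops to a single bond and C9-C4 drops to a single bond. At the transition state the reacting atoms C5, C8, O1, C2, C9 and C4 form a ring of six atoms, boat on one path and chair on the other. The fork therefore lies in the name of the path. The boat path is `C[C:8](=[CH2:5])[O:1][CH2:2]/[CH:9]=[CH:4]/CC#N>>C[C:8]([CH2:5][C@@H:4](CC#N)[CH:9]=[CH2:2])=[O:1]`, with the product `C=C[C@H](CC#N)CC(C)=O`. The chair path is `C[C:8](=[CH2:5])[O:1][CH2:2]/[CH:9]=[CH:4]/CC#N>>C[C:8]([CH2:5][C@H:4](CC#N)[CH:9]=[CH2:2])=[O:1]`, with the product `[CH2:2]=[CH:9][C@@H:4](CC#N)[CH2:5][C:8](C)=[O:1]`. The two products as drawn are mirror images, but the configuration drawn at C4 is arbitrary: the reactant is achiral, and each path gives both enantiomers.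

The forecaster reasoned that the chair would keep the forming C5-C4 and the breaking O1-C2 staggered. The forecaster thought that the boat would force these two bonds into an eclipsed relation and that it would bring C8 and C9 close to each other. It expected that the arm on C4 would sit pseudoequatorially in the chair and would find no such comfortable position in the boat. The methyl group on C8 should add to the cost of the boat through contact with the allyl part. The cyano group should lie remote from the forming bond and should act on both paths alike. The forecaster expected that the chair path would have the lower barrier. The forecaster also guessed a size for the gap between the two barriers.

Energies are given in electronic energy at ωB97M-V/def2-TZVP//B3LYP-D3(BJ)/def2-SVP in the gas phase, unless something else is named, and a barrier is counted from the reactant at its lowest located minimum. On the order of the two paths, the blind forecast that the chair path would have the lower barrier holds: the barrier in electronic energy above the reactant at its lowest located minimum at ωB97M-V/def2-TZVP//B3LYP-D3(BJ)/def2-SVP in the gas phase on the boat path, 35.5 kcal/mol, is higher than that on the chair path, 32.4 kcal/mol. The blind forecast of 4.0 kcal/mol for the gap by which the chair path would lie below the other, both barriers taken in electronic energy above the reactant at its lowest located minimum at ωB97M-V/def2-TZVP//B3LYP-D3(BJ)/def2-SVP in the gas phase, came out 0.9 kcal/mol too large, which counts as a hit. In the calculation, the barrier in electronic energy above the reactant at its lowest located minimum at ωB97M-V/def2-TZVP//B3LYP-D3(BJ)/def2-SVP in the gas phase of the boat path lies 3.1 kcal/mol above that of the chair path. The chair path is favoured over the boat path, of the paths computed.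

For the two sides of the reaction as a whole, the reaction energy in electronic energy between the separate, relaxed molecules of the two sides at ωB97M-V/def2-TZVP//B3LYP-D3(BJ)/def2-SVP in the gas phase on the chair path, -21.5 kcal/mol, and that on the boat path, -21.5 kcal/mol, are about the same.

What do the two transition states look like in their bonds and charges? The charges are IAO charges and the bond orders are of Wiberg's kind, in the IAO basis, at B3LYP-D3(BJ)/def2-SVP. The transition state is central in both paths, and the two paths are about the same in the share of its change in bond order that C5-C4 has made, the share of its change in bond order that O1-C2 has made, the charge on O1, the charge on C2 and the charge on C4, all at the transition state. On the boat path, O1-C2 is further along than C5-C4 at the boat transition state.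

The atom to set side by side next is C5, the methylene end of the reactant. The optimised structures show a charge of -0.33 e on C5 at the chair transition state and a charge of -0.35 e on C5 at the boat transition state.

A second pair of barriers comes from the level at which the structures were optimised. The barrier in electronic energy above the reactant at its lowest located minimum at B3LYP-D3(BJ)/def2-SVP in the gas phase on the chair path, 27.5 kcal/mol, is lower than that on the boat path, 29.5 kcal/mol.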